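The first reaction: `CN[N:7]1[CH2:4][CH-:6][NH2+:2][CH2:15]1>>CN[N:7]=[CH2:15].[CH:6](=[CH2:4])[NH2:2]`.

The second reaction: `[H]/[N:3]=[C:5](\C)[O:11][NH:1][OH:14]>>C[C:5]([NH2:3])=[O:11].[O:14]=[NH:1]`.

Which has the higher barrier, the splitting of the charged five-membered ring into two neutral molecules or the splitting of the open oxygen-nitrogen-oxygen chain into acetamide and a small nitrogen-oxygen molecule, and by how much does it stand above the other, in electronic energy and in free energy?

The first reaction starts from one molecule, `CN[N:7]1[CH2:4][CH-:6][NH2+:2][CH2:15]1`. Its ring has five atoms, three carbons and two nitrogens. Going round from N7, the ring runs through C4, C6, N2 and C15 and returns to N7. N7 sits between two methylene groups, C4 and C15, and carries a methylamino group outside the ring. C6 bears one hydrogen and a formal negative charge. N2 bears two hydrogens and a formal positive charge. These two atoms are neighbours in the ring, and the charges cancel over the whole molecule.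

Two ring bonds have to go. N7-C4 breaks, and C15-N2 breaks. The two share no atom, so the ring opens into two fragments. One fragment holds N7 and C15 with the methylamino group; the other holds C4, C6 and N2.

In the fragment with N7, C15-N7 rises to a double bond. The nitrogen-nitrogen bond to the methylamino group stays whole, and the product is `C=NNC`, a hydrazone of formaldehyde. In the other fragment, C6-C4 rises to a double bond. N2 stays on C6 as an amino group, and the product is `C=CN`, vinylamine. Each hydrogen stays on the atom that held it in the ring. What is new at the end is two double bonds; the ring and both formal charges are gone.

The second reaction starts from one molecule too, `[H]/[N:3]=[C:5](\C)[O:11][NH:1][OH:14]`, an open chain with no ring and no formal charge. C5 is its branching point: it carries a methyl group, a double bond to N3 and a single bond to O11. N3 bears one hydrogen of its own. From O11 the chain runs on to N1, which bears a hydrogen, and then to O14, which bears H14. So one nitrogen, N1, stands between two oxygens, O11 and O14, and the chain ends in a hydroxyl group.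

Three bonds appear or vanish. O14-H14 breaks and N3-H14 forms, so H14 passes from one end of the chain to the other. N1-O11 breaks, and the chain comes apart between O11 and N1. At the transition state the reacting atoms form a ring of six atoms: N3, C5, O11, N1, O14 and H14. Three further bonds change order. N1-O14 rises to a double bond. C5-O11 rises to a double bond. C5-N3 drops to a single bond.

The part around C5 ends as `C[C:5]([NH2:3])=[O:11]`, acetamide: C5 keeps its methyl group, O11 is a carbonyl oxygen, and N3 is an amino nitrogen with two hydrogens, one of them the former H14. The part around N1 ends as `[NH:1]=[O:14]`, with N1 doubly bound to O14 and still bearing its one hydrogen. The hydroxyl group and the carbon-nitrogen double bond of the start are gone.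

Read side by side, the two drawings meet in some places and part in others. Each reaction ends with two double bonds that its starting molecule lacks: carbon-carbon and carbon-nitrogen in the first reaction, carbon-oxygen and nitrogen-oxygen in the second reaction. Each also keeps a methyl group untouched. Each gives products free of formal charge, and in the second reaction the start is free of it as well. The first reaction breaks two carbon-nitrogen bonds; the second reaction breaks a nitrogen-oxygen bond and an oxygen-hydrogen bond, and it forms a nitrogen-hydrogen bond. The ring belongs to the first reaction, oxygen and the double bond at the start to the second reaction. The starting molecule of the first reaction has seven heavy atoms, that of the second reaction six.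

Sorted by atoms and molecules, one or more of the bonds that form or break in the second reaction end at a hydrogen atom, in the first reaction none does; both start from one molecule and end as more than one; the two are paired because their electronic barriers lie within 5.0 kcal/mol, their heavy atoms within three, they share no molecule and are not of one class.

The level is ωB97M-V/def2-TZVP on geometries from B3LYP-D3(BJ)/def2-SVP in the gas phase throughout; each barrier is counted from the minimum at the reactant end of the path. Temperature 298.15 K; zero-point and thermal terms from a frequency calculation at B3LYP-D3(BJ)/def2-SVP.

The barrier of the first reaction, kind by kind, in kcal/mol: 8.9 (electronic energy), 7.4 (with zero-point energy), 7.4 (enthalpy), 7.5 (free energy, harmonic, 1 atm), 7.4 (free energy, low modes after Grimme, 1 M).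

For the second reaction, in kcal/mol: 12.9 in electronic energy, 9.5 with zero-point energy, 9.4 as an enthalpy, 9.5 as a free energy (harmonic, 1 atm), 9.6 as a free energy (low modes after Grimme, 1 M).

Moving the standard state from 1 atm to 1 M leaves both free-energy barriers as they are: in each reaction one species goes in and one saddle point comes out. The low modes' treatment after Grimme moves the first reaction's barrier by -0.1 and the second's by +0.1 kcal/mol in the last step, apart from the standard state.

The second reaction's barrier is the higher in both: by 4.0 kcal/mol in electronic energy and by 2.2 kcal/mol in free energy (low modes after Grimme, 1 M), a gap narrower by 1.8 kcal/mol.

Zero-point energy gives +1.9, the step to enthalpy +0.1, the step to free energy 0.0 and the last step -0.2 kcal/mol to the first reaction's barrier less the second's: in sum +1.8 kcal/mol, from -4.0 kcal/mol in electronic energy to -2.2 kcal/mol in free energy (low modes after Grimme, 1 M); a plus raises the first reaction's barrier against the second's.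

The largest of the four parts is that of zero-point energy; in 81 of every 100 pairs of this kind (a hydrogen at the changing bonds in one reaction alone; both from one molecule to more than one) drawn as this one is, computed alike, in which one step leads at all, the same step leads.

With zero-point energy the second reaction's barrier changes by -3.4 and the first reaction's by -1.5 kcal/mol: the lower step, by 1.9 kcal/mol, is the second reaction's.

In the second reaction, O14-H14 is the hydroxyl bond at the end of the chain, with O14 attached to N1.

In the calculation, the first reaction has eleven modes above 2,500 cm-1 in the reactant and eleven at the saddle point; the second has six and five; in both the first count equals the number of bonds to hydrogen atoms; O14-H14, the one bond to hydrogen that breaks in the second reaction, stands beside one such mode that is missing at its saddle point; the first reaction has no bond to hydrogen that breaks and keeps every such mode.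

The ring holds bonds to hydrogen on carbon and nitrogen, the chain on carbon, nitrogen and oxygen, and beside these bonds stands everything else: of the two zero-point steps the modes above 2,500 cm-1 give +0.6 in the first reaction and -5.2 kcal/mol in the second, 5.8 kcal/mol apart, the lower in the second reaction; all other modes together give -2.1 in the first and +1.8 kcal/mol in the second.

With H14 on the move in the chain and every hydrogen of the ring in its place, the zero-point step is the lower where a hydrogen is among the atoms whose bonds form or break, as in 82 of 100 pairs of this kind; here every pair of the kind is counted, whichever step leads, and only the two zero-point steps are compared.

The modes above 2,500 cm-1 are the stretches of the bonds to hydrogen; in the second reaction the hydrogen whose bond breaks has no such stretch at the saddle point, and that stretch's zero-point energy comes off the barrier; of the 5.8 kcal/mol that the modes above 2,500 cm-1 put between the two zero-point steps, all other modes together take back 3.9 kcal/mol.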